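Which bonds change in the step `C[c:4]1[n:1][cH:11][cH:10][n:3][n:9]1.CS[C:2](C)=[CH2:5]>>CS[C@@:2]1(C)[C@@H:10]2[CH:11]=[N:1][C@@:4](C)([N:9]=[N:3]2)[CH2:5]1`, what is its barrier in two kinds of calculation, and what does that give for a next step of its class? As drawn, from left to right, this step is a Diels-Alder reaction of an azine with an alkene.

The bonds to be made are C4-C5 and C10-C2. Nothing has to be broken outright: two bonds form, and every other change is one of bond order. The azine `C[c:4]1[n:1][cH:11][cH:10][n:3][n:9]1` is a six-membered ring of three nitrogen and three carbon atoms, running C4, N1, C11, C10, N3, N9 and back to C4. C4 carries a methyl group, and C10 and C11 carry one hydrogen each. Two paths of two atoms join C4 to C10: N1 and C11 on one side, N9 and N3 on the other. The alkene `CS[C:2](C)=[CH2:5]` has its double bond between C2 and C5. C5 is a methylene end, and C2 carries a methyl group and a methylthio group, whose sulfur is bonded directly to C2.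

C5 bonds to C4, and C2 bonds to C10. In the azine ring, C4-N9, N3-C10, C4-N1 and C11-C10 each drop to a single bond, while N9-N3 and N1-C11 each rise to a double bond. C5-C2 drops to a single bond. The product is bicyclic: C4 and C10 are now bridgeheads, and the new bridge between them is C5 and C2. C4 now bears its methyl group, N1, N9 and C5; C10 bears its hydrogen, N3, C11 and C2; C2 bears the methyl and methylthio groups, C5 and C10.

The geometries come from B3LYP-D3(BJ)/def2-SVP; the barriers, electronic energies in the gas phase, count from the separated molecules. At B3LYP-D3(BJ)/def2-SVP this step's barrier is 18.3 kcal/mol, at B3LYP-D3(BJ)/def2-TZVP 22.9 kcal/mol: a move by +4.6 kcal/mol. In its class, 221 steps computed alike, the same change comes to +4.3 kcal/mol in the median and to between +3.6 kcal/mol and +5.5 kcal/mol in eight of ten: this step lies inside that span. In eight of ten or more of these steps the class's median, added to the barrier at B3LYP-D3(BJ)/def2-SVP, gave the barrier at B3LYP-D3(BJ)/def2-TZVP to within 1.2 kcal/mol: on a next step of the class computed alike allow for that much. For this step the sum is 22.6 kcal/mol and the barrier at B3LYP-D3(BJ)/def2-TZVP 22.9 kcal/mol: 0.3 kcal/mol apart, within the allowance.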